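The reaction as drawn is `c1cc(C#CCNC([C@H](N)C(C)C)=O)[c:1]c(c1N1CCN(CC1)C)N(C(=O)c1c(Cl)c(c(F)c(c1)N)C)C[CH:4]=[CH2:8]>>c1(c(C)c(Cl)c(cc1N)C(N1c2c(N3CCN(CC3)C)ccc([c:1]2[CH2:8][CH:4]C1)C#CCNC([C@H](N)C(C)C)=O)=O)F`. The radical carbon C1 is a ring carbon of the arene, and its two ring neighbours carry the amide nitrogen and the alkynyl chain. The ring carbon on the far side of the amide nitrogen's position carries the methylpiperazine group. The amide nitrogen bears an aroyl group and the allyl group, whose inner carbon is C4 and whose terminal carbon is C8. The new bond is C8-C1, and C8-C4 turns into a single bond. In the product, C4 carries the radical. Read left to right, the step is a six-membered ring closure by an aryl radical onto an allyl group.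

From the structures one would expect an aryl radical to be very reactive. The forecaster reasoned that trading a weak pi bond for a strong carbon-carbon sigma bond should release much energy, and that the transition state should be early, with the forming bond long. The forecaster thought that the short tether would bring the radical to C8 at a less than ideal angle, and that this should add some cost. The forecaster reasoned that the sigma radical would lie in the ring plane, so that neither the alkynyl group nor its ring should change the barrier much.

The optimised saddle point has C8-C1 measuring 2.38 Å at the saddle point, set beside C8-C1 measuring 1.51 Å at the product end. The blind guess of 2.29 Å for C8-C1 at the saddle is 0.09 Å shorter than the calculated value. The alkene bond appears as a C8-C4 distance of 1.32 Å in the path's first minimum, a C8-C4 distance of 1.34 Å at the saddle and a C8-C4 distance of 1.49 Å at the product end.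

What is the barrier? The scale is gas-phase electronic energy, from the minimum on the reactant side. Structures and energies come from OrbMol v2 (a neural network potential). The calculation arrives at a 3.5 kcal/mol barrier. The blind forecast of 7.5 kcal/mol for the barrier lies 4.0 kcal/mol over the calculated value. The energy balance of the step is a -41.1 kcal/mol reaction energy, from start to end of the path. One initial conformer lies behind the barrier. The potential was fitted to ωB97M-V/def2-TZVPD.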